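The step as drawn, to keep in front of me: `COC/[CH:7]=[CH:9]/[CH:2]=[CH:1]/COC[CH:5]=[CH2:8]>>COC[C@H:7]1[CH2:8][C@H:5]2COC[C@H:1]2[CH:2]=[CH:9]1`. Groups on the reacting atoms come straight off the drawing. C7 carries a methoxymethyl group. C9 and C2 carry only hydrogen and sit inside the four-carbon stretch that runs C7, C9, C2, C1, with its double bonds at C9-C7 and C1-C2. C1 carries a methylene, and from that methylene an ether oxygen and a second methylene lead over to C5. C5 is the inner carbon of a vinyl group, and C8 is its terminal methylene. As drawn, from left to right, this step is an intramolecular Diels-Alder reaction.

Two bonds form, C1-C5 and C7-C8. C2-C9 rises to a double bond. C1-C2 drops to a single bond, C9-C7 drops to a single bond, and C5-C8 drops to a single bond. The drawn product has an all-carbon six-membered ring fused to a five-membered ring that holds the oxygen. The methoxymethyl group stays on C7, and C8 becomes a ring methylene. At the saddle point the ring fusion is cis.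

Note for later: the barrier of one saddle point can be quoted as several numbers, all correct. Open questions for this one: how high is it, from which starting point is it counted, and how far does the number move across levels on unchanged geometries?

The level is ωB97M-V/def2-TZVP//B3LYP-D3(BJ)/def2-SVP in the gas phase, the energies are given in electronic energy and a barrier is counted from the reactant at its lowest located minimum, unless something else is named. On that count the step has a barrier that comes to 25.3 kcal/mol above the reactant at its lowest located minimum, in electronic energy at ωB97M-V/def2-TZVP//B3LYP-D3(BJ)/def2-SVP in the gas phase.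

Now the starting point. The path has an end of its own on the reactant side, and that end is a second place to count from. From there the same saddle point has a barrier that comes to 21.1 kcal/mol above the minimum at the reactant end of the path, in electronic energy at ωB97M-V/def2-TZVP//B3LYP-D3(BJ)/def2-SVP in the gas phase.

Now the levels, with the geometries held fixed. Keeping the structures of the saddle point and of the minima on both sides as B3LYP-D3(BJ)/def2-SVP gave them, the barrier in electronic energy above the reactant at its lowest located minimum in the gas phase is 20.0 kcal/mol at B3LYP-D3(BJ)/def2-SVP, 20.6 kcal/mol at B3LYP-D3(BJ)/6-31G(d), 22.3 kcal/mol at M06-2X/6-31G(d), 17.6 kcal/mol at PBE0-D3(BJ)/def2-SVP and 25.3 kcal/mol at ωB97M-V/def2-TZVP. Each comparison below is made against the level that produced the geometries. To begin with, set against B3LYP-D3(BJ)/def2-SVP, B3LYP-D3(BJ)/6-31G(d)//B3LYP-D3(BJ)/def2-SVP moves the barrier, counted from the reactant at its lowest located minimum, by 0.6 kcal/mol: the two values count as about the same; both barriers are in electronic energy in the gas phase. Next, set against B3LYP-D3(BJ)/def2-SVP, M06-2X/6-31G(d)//B3LYP-D3(BJ)/def2-SVP raises the barrier, counted from the reactant at its lowest located minimum, by 2.3 kcal/mol; both barriers are in electronic energy in the gas phase. Then, set against B3LYP-D3(BJ)/def2-SVP, PBE0-D3(BJ)/def2-SVP//B3LYP-D3(BJ)/def2-SVP lowers the barrier, counted from the reactant at its lowest located minimum, by 2.4 kcal/mol; both barriers are in electronic energy in the gas phase.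

Where the step leads is the fused bicycle `COC[C@@H]1C=C[C@@H]2COC[C@@H]2C1`. The step shows a -40.7 kcal/mol reaction energy between the minima at the two ends of the path, in electronic energy at B3LYP-D3(BJ)/def2-SVP in the gas phase. The path has a -44.0 kcal/mol reaction energy between the minima at the two ends of the path, in electronic energy at ωB97M-V/def2-TZVP//B3LYP-D3(BJ)/def2-SVP in the gas phase.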